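I look at the drawing and read the groups off it: `c1ccc([C:6]#[N+:7][CH2-:9])cc1.COCC[C:2]#[CH:8]>>COCC[C:2]1=[CH:8][CH2:9][N:7]=[C:6]1c1ccccc1`. C6 carries the phenyl ring. N7 sits next to C6 and bears a positive formal charge. C9 sits on the other side of N7, bears a negative formal charge and is a methylene end. That molecule, `[CH2-][N+]#Cc1ccccc1`, is the same in all four members. I commit to that and leave it alone.

Now the alkyne. It has two reacting carbons. C8 is the terminal one and carries a hydrogen. C2 is the internal one and carries the chain. So each reacting carbon of the alkyne has one neighbour outside the triple bond, and only the neighbour on C2 can vary.

Which bonds must form? C6-C2 forms. C9-C8 forms. The carbon with the phenyl ring goes to the carbon with the chain, and the methylene end goes to the carbon with the hydrogen. The product `COCC[C:2]1=[CH:8][CH2:9][N:7]=[C:6]1c1ccccc1` has a five-membered ring. The triple bond between C2 and C8 is drawn as a double bond in that ring. N7 is drawn with a double bond to C6 and a single bond to C9. The chain on C2 now stands right next to the carbon with the phenyl ring. I can check that in the drawn product by walking round the ring, and it works.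

What differs from member to member? Every member has a methylene on C2. The difference sits on that methylene. In `[CH:8]#[C:2]COC(F)(F)F` it bears an oxygen, and that oxygen bears a carbon with three fluorines. In `[CH:8]#[C:2]CC(F)(F)F` it bears a trifluoromethyl group. In `[CH:8]#[C:2]CC(F)F` it bears a difluoromethyl group. In `[CH:8]#[C:2]CCOC` it bears a methoxymethyl group, with two carbons between the oxygen and C2.

I sort them as drawn. The trifluoromethoxy and methoxymethyl members have an oxygen in the chain. The trifluoromethyl and difluoromethyl members have none. Three members carry fluorine, and one carries none. In all four, a saturated methylene stands between the varied group and the triple bond. The reacting atoms themselves keep the same neighbours, apart from that one chain. The same ring closes each time, as in `FC(F)(F)OCC1=CCN=C1c1ccccc1`, where only the chain differs.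

So what would the drawings alone lead one to think about the barriers? The forecaster thought of the ylide as an electron-rich dipole. It reasoned that reactivity would depend on how low the empty orbital of the alkyne lay and how polarized the triple bond was. The forecaster assumed that the varied group would act by induction through the saturated linker. It expected that a stronger and closer pull on C2 would lower the barrier. The forecaster expected that the trifluoromethoxy member would have the lowest barrier because its oxygen with three fluorines would exert the strongest pull on C2. The forecaster judged that the trifluoromethyl member would come second because its group would act through a carbon at that position. The difluoromethyl member should come third with one fluorine fewer. The forecaster expected that the methoxymethyl member would have the highest barrier because the extra methylene would dissipate its mild pull. It also thought that the oxygen lone pairs would add a little repulsion toward the ylide.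

That gives me an order to test. I need energies now. Unless something else is named, an energy here is an electronic energy at ωB97M-V/def2-TZVP on geometries from B3LYP-D3(BJ)/def2-SVP in the gas phase, and a barrier is counted from the separated molecules.

The blind forecast that the barriers would rise in the order the trifluoromethoxy member, the trifluoromethyl member, the difluoromethyl member and the methoxymethyl member holds as far as the calculation tells them apart: in rising order of the barrier in electronic energy above the separated molecules at ωB97M-V/def2-TZVP//B3LYP-D3(BJ)/def2-SVP in the gas phase: the trifluoromethoxy member, 4.5 kcal/mol; the trifluoromethyl member, 6.8 kcal/mol, and the difluoromethyl member, 7.4 kcal/mol, about the same; the methoxymethyl member, 8.6 kcal/mol. Across the four members I get a range of 4.1 kcal/mol between the lowest and the highest value of the barrier in electronic energy above the separated molecules at ωB97M-V/def2-TZVP//B3LYP-D3(BJ)/def2-SVP in the gas phase in the series. For a second look I take a range of 3.8 kcal/mol between the lowest and the highest value of the barrier in electronic energy above the separated molecules at B3LYP-D3(BJ)/def2-SVP in the gas phase in the series.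

Next I go to the saddle point itself and ask about one bond at a time. I start with the bond to the carbon with the chain, C6-C2: in rising order of the length of C6-C2 at the transition state: the methoxymethyl member, 2.45 Å, and the difluoromethyl member, 2.47 Å, and the trifluoromethyl member, 2.48 Å, about the same; the trifluoromethoxy member, 2.53 Å. I move to the bond at the terminal carbon, C9-C8: in rising order of the length of C9-C8 at the transition state: the trifluoromethoxy member, 2.41 Å; the difluoromethyl member, 2.46 Å, and the methoxymethyl member, 2.46 Å, and the trifluoromethyl member, 2.46 Å, about the same.

Lengths are one measure. How far has each bond changed? By bond order is meant the Wiberg bond order in the IAO basis, at B3LYP-D3(BJ)/def2-SVP. The transition state is early in all four members. I begin with the member that has the oxygen on the methylene. C6-C2 has made 16% of its change in bond order at the transition state of the trifluoromethoxy member, and C9-C8 has made 21% of its change in bond order. I turn to the other member with an oxygen. C6-C2 has made 18% of its change in bond order at the transition state of the methoxymethyl member, and C9-C8 has made 21% of its change in bond order. At the transition state of the methoxymethyl member, C9-C8 and C6-C2 are about equally far along. Now the two members with fluorine and no oxygen. C9-C8 and C6-C2 are about equally far along at the transition state of the trifluoromethyl member, and at the transition state of the difluoromethyl member, C9-C8 and C6-C2 are about equally far along.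

One quantity is left, and it belongs to the whole step from the separate molecules to the ring. In rising order of the reaction energy in electronic energy between the separate, relaxed molecules of the two sides at ωB97M-V/def2-TZVP//B3LYP-D3(BJ)/def2-SVP in the gas phase: the trifluoromethoxy member, -98.2 kcal/mol; the trifluoromethyl member, -95.8 kcal/mol, and the difluoromethyl member, -95.4 kcal/mol, about the same; the methoxymethyl member, -94.1 kcal/mol.

Does the reaction energy go along with the barrier here?

Among the four members, in every pair that differs in both, the lower barrier in electronic energy above the separated molecules at ωB97M-V/def2-TZVP//B3LYP-D3(BJ)/def2-SVP in the gas phase goes with the lower reaction energy between the separate, relaxed molecules of the two sides.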